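In `FC(F)(F)O[CH2:5][C:9][Cl:6]>>FC(F)(F)O/[CH:5]=[CH:9]/[Cl:6]`, H5-C9 forms. H5-C5 breaks in the same step. As drawn, from left to right, this step is a 1,2-shift of hydrogen in a singlet carbene. The reactant `FC(F)(F)O[CH2:5][C:9][Cl:6]` is an open chain: a trifluoromethyl group joined to an oxygen atom, the oxygen joined to C5, C5 joined to C9, and C9 joined to Cl6. Neither structure holds a ring or a formal charge. C9 is the carbene carbon, bonded to two atoms alone, C5 and Cl6, and carrying a non-bonding electron pair, which gives it six valence electrons as drawn. C5 is a saturated carbon with four neighbours: the oxygen, C9, H5 and a second hydrogen. H5 starts on the carbon directly attached to the carbene centre, and its new partner C9 is that centre itself. Beyond H5, the reacting carbons keep what they carry: C5 holds the oxygen with its trifluoromethyl group and the second hydrogen, and C9 holds Cl6. The three carbon-fluorine bonds and both carbon-oxygen bonds stay as drawn on the two sides of the arrow. The product `FC(F)(F)O/[CH:5]=[CH:9]/[Cl:6]` is an alkene and an isomer of the reactant, in which C5-C9 rises to a double bond and C9 now bears the former H5 beside Cl6; the oxygen and Cl6 stand trans across that double bond as drawn. Electronic energies in the gas phase, barriers from the reactant at its lowest located minimum; both levels on geometries from B3LYP-D3(BJ)/def2-SVP. This step's barrier reads 14.2 kcal/mol at B3LYP/def2-SVP and 14.2 kcal/mol at B3LYP-D3(BJ)/def2-SVP, a move by 0.0 kcal/mol. Over 117 steps of the class, computed alike, that change has a median of +0.3 kcal/mol; its middle eight tenths run from 0.0 kcal/mol to +1.3 kcal/mol: this step lies at the lower edge of that span. Between B3LYP/def2-SVP and B3LYP-D3(BJ)/def2-SVP the class's median move is small, +0.3 kcal/mol: on a next step of this class computed alike it is the allowance that counts: 1.0 kcal/mol around the barrier at B3LYP/def2-SVP with the median added, as in eight of ten or more of these steps. For this step the sum is 14.5 kcal/mol and the barrier at B3LYP-D3(BJ)/def2-SVP 14.2 kcal/mol: 0.3 kcal/mol apart, within the allowance; with nothing added the two barriers lie 0.0 kcal/mol apart; this step is one of the 117 steps counted.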